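`COC(OC)[C@:1]1(C(F)(F)F)[CH2:7][C:5](=O)[O:3]1`

Let me start from the drawn structures. C1 carries a trifluoromethyl group and a carbon with two methoxy groups. C1 is also bonded to O3 and to the methylene carbon C7. C5 is a carbonyl carbon, bonded to C7 and O3. These four atoms, C1, C7, C5 and O3, close a four-membered ring. The step as drawn is `COC(OC)[C@:1]1(C(F)(F)F)[CH2:7][C:5](=O)[O:3]1>>COC(OC)[C:1](C(F)(F)F)=[CH2:7].O=[C:5]=[O:3]`. As drawn, from left to right, this step is a loss of carbon dioxide from a beta-lactone ([2+2] cycloreversion to an alkene).

Now I read off the changes. C7-C5 breaks. C1-O3 breaks. C7-C1 rises to a double bond. O3-C5 rises to a double bond. C7 ends as the methylene end of the alkene, and C1 as its inner carbon. C5 and O3 leave in carbon dioxide. That settles the structures.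

The saddle point of this step and the minima on both sides were optimised at B3LYP-D3(BJ)/def2-SVP. Every other level here is a single point on those geometries. I have some questions. How high is the barrier at the geometry's own level? What do the five single points give for it? What does each level give for the reaction energy? How far does each barrier stand from the geometry's own number?

Energies are given in electronic energy at B3LYP-D3(BJ)/def2-SVP in the gas phase, unless something else is named, and a barrier is counted from the reactant at its lowest located minimum. For the step as drawn, the calculation gives a barrier of 41.9 kcal/mol in electronic energy above the reactant at its lowest located minimum at B3LYP-D3(BJ)/def2-SVP in the gas phase. That number is my reference, and I keep it for the end.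

Now the single points, one at a time. Next comes a barrier of 42.9 kcal/mol in electronic energy above the reactant at its lowest located minimum at B3LYP/def2-SVP//B3LYP-D3(BJ)/def2-SVP in the gas phase. The second single point brings a barrier of 48.5 kcal/mol in electronic energy above the reactant at its lowest located minimum at M06-2X/def2-TZVP//B3LYP-D3(BJ)/def2-SVP in the gas phase. The third supplies a barrier of 45.2 kcal/mol in electronic energy above the reactant at its lowest located minimum at PBE0-D3(BJ)/def2-TZVP//B3LYP-D3(BJ)/def2-SVP in the gas phase. The fourth returns a barrier of 49.3 kcal/mol in electronic energy above the reactant at its lowest located minimum at ωB97X-D/def2-SVP//B3LYP-D3(BJ)/def2-SVP in the gas phase. The fifth brings a barrier of 46.8 kcal/mol in electronic energy above the reactant at its lowest located minimum at ωB97X-D/6-311+G(d,p)//B3LYP-D3(BJ)/def2-SVP in the gas phase.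

Now the product side: the alkene and carbon dioxide set against the reactant. The geometry's own level gives a -8.6 kcal/mol reaction energy in electronic energy between the separate, relaxed molecules of the two sides at B3LYP-D3(BJ)/def2-SVP in the gas phase. Next comes a -12.4 kcal/mol reaction energy in electronic energy between the separate, relaxed molecules of the two sides at B3LYP/def2-SVP//B3LYP-D3(BJ)/def2-SVP in the gas phase. The second single point brings a -10.1 kcal/mol reaction energy in electronic energy between the separate, relaxed molecules of the two sides at M06-2X/def2-TZVP//B3LYP-D3(BJ)/def2-SVP in the gas phase. The third supplies a -6.5 kcal/mol reaction energy in electronic energy between the separate, relaxed molecules of the two sides at PBE0-D3(BJ)/def2-TZVP//B3LYP-D3(BJ)/def2-SVP in the gas phase. The fourth returns a -4.7 kcal/mol reaction energy in electronic energy between the separate, relaxed molecules of the two sides at ωB97X-D/def2-SVP//B3LYP-D3(BJ)/def2-SVP in the gas phase. The fifth brings a -9.7 kcal/mol reaction energy in electronic energy between the separate, relaxed molecules of the two sides at ωB97X-D/6-311+G(d,p)//B3LYP-D3(BJ)/def2-SVP in the gas phase.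

Back to the barrier and my reference, in the same order of levels. Set against B3LYP-D3(BJ)/def2-SVP, B3LYP/def2-SVP//B3LYP-D3(BJ)/def2-SVP raises the barrier, counted from the reactant at its lowest located minimum, by 1.1 kcal/mol, both in electronic energy in the gas phase. I write that down and go on. Set against B3LYP-D3(BJ)/def2-SVP, M06-2X/def2-TZVP//B3LYP-D3(BJ)/def2-SVP raises the barrier, counted from the reactant at its lowest located minimum, by 6.6 kcal/mol, both in electronic energy in the gas phase. Set against B3LYP-D3(BJ)/def2-SVP, PBE0-D3(BJ)/def2-TZVP//B3LYP-D3(BJ)/def2-SVP raises the barrier, counted from the reactant at its lowest located minimum, by 3.3 kcal/mol, both in electronic energy in the gas phase. Two single points remain. Set against B3LYP-D3(BJ)/def2-SVP, ωB97X-D/def2-SVP//B3LYP-D3(BJ)/def2-SVP raises the barrier, counted from the reactant at its lowest located minimum, by 7.4 kcal/mol, both in electronic energy in the gas phase. Set against B3LYP-D3(BJ)/def2-SVP, ωB97X-D/6-311+G(d,p)//B3LYP-D3(BJ)/def2-SVP raises the barrier, counted from the reactant at its lowest located minimum, by 4.9 kcal/mol, both in electronic energy in the gas phase.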